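What stays the same in both reactions is the core: a five-membered ring holding one oxygen, a cyano group on one ring carbon and two neighbouring carbonyl groups. We draw it for the 3-methoxyphenyl member as `COc1cccc([C:9]2=[C:8](C#N)[C:10](=[O:5])[C:4](=[O:6])[O:2]2)c1>>COc1cccc([C:9]([C:8](C#N)=[C:10]=[O:5])=[O:2])c1.[C-:4]#[O+:6]` and for the propyl member as `CCC[C:9]1=[C:8](C#N)[C:10](=[O:5])[C:4](=[O:6])[O:2]1>>CCC[C:9]([C:8](C#N)=[C:10]=[O:5])=[O:2].[C-:4]#[O+:6]`. In each, O2-C4 breaks and C4-C10 breaks in the same step, and C4 leaves with O6 as carbon monoxide. Along the open chain that stays behind, O2-C9 rises to a double bond, C8-C9 drops to a single bond and C10-C8 rises to a double bond, while in the departing carbon monoxide C4-O6 rises to a triple bond.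

What we change is the group on C9: propyl in one reaction, 3-methoxyphenyl in the other. C9 keeps both its ring neighbours, and it stands next to O2, an atom whose bond to C4 breaks. What does this swap do to the barrier? And what do the two saddle points look like, bond by bond?

Before any energy, we agree on terms: unless something else is named, an energy here is an electronic energy at ωB97M-V/def2-TZVP on geometries from B3LYP-D3(BJ)/def2-SVP in the gas phase, and a barrier is counted from the reactant at its lowest located minimum. In the calculation, going from the propyl member to the 3-methoxyphenyl member raises the barrier in electronic energy above the reactant at its lowest located minimum at ωB97M-V/def2-TZVP//B3LYP-D3(BJ)/def2-SVP in the gas phase by 2.9 kcal/mol, from 27.0 kcal/mol to 29.9 kcal/mol.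

Now we stand at each transition state and ask about the bonds. We start from O2-C4, the breaking bond that touches C9's neighbour. How long is it there, and how far has it changed? We need one definition for that second question: by bond order is meant the Wiberg bond order in the IAO basis, at B3LYP-D3(BJ)/def2-SVP. Side by side, the two members are about the same in the O2-C4 distance, the share of its change in bond order that O2-C4 has made and the share of its change in bond order that C4-C10 has made, all at the transition state.

Then we turn to C4-C10, the bond that frees C4 from the ring. We write up the two lengths at each saddle point, and the optimised structures have O2-C4 at 2.18 Å and C4-C10 at 2.18 Å at the transition state of the propyl member, and O2-C4 at 2.19 Å and C4-C10 at 2.21 Å at the transition state of the 3-methoxyphenyl member.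

Where on the path do these saddle points stand? The transition state is late in both members.

And where does the step end, once carbon monoxide has gone and the products are relaxed? Here the calculation finds that the reaction energy in electronic energy between the separate, relaxed molecules of the two sides at ωB97M-V/def2-TZVP//B3LYP-D3(BJ)/def2-SVP in the gas phase for the propyl member, 15.4 kcal/mol, is lower than that for the 3-methoxyphenyl member, 18.0 kcal/mol.

How far does the effect on the barrier hang on the level of theory? As computed, the barrier in electronic energy above the reactant at its lowest located minimum at B3LYP-D3(BJ)/def2-SVP in the gas phase for the 3-methoxyphenyl member, 33.3 kcal/mol, is higher than that for the propyl member, 28.5 kcal/mol.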